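Both partners can be read directly from the drawing. The nitrile oxide `C=C[C:2]#[N+:5][O-:3]` is a chain of three atoms, C2, N5 and O3, with a vinyl group on C2; N5 bears the formal positive charge and O3 the formal negative one. The alkene `[CH2:8]=[C:6](C)CC` has two unlike ends: C8 is a bare methylene end, and C6 carries a methyl group and an ethyl group.

C2 and O3 must each take one alkene carbon, and this allows two pairings. On the substituted carbon at oxygen path, `C=C[C:2]#[N+:5][O-:3].CC[C:6](C)=[CH2:8]>>C=C[C:2]1=[N:5][O:3][C@:6](C)(CC)[CH2:8]1`, C2-C8 forms and O3-C6 forms, giving `C=C[C:2]1=[N:5][O:3][C@:6](C)(CC)[CH2:8]1`, in which C6 is joined to O3 in the ring. On the substituted carbon at carbon path, `C=C[C:2]#[N+:5][O-:3].CC[C:6](C)=[CH2:8]>>C=C[C:2]1=[N:5][O:3][CH2:8][C@:6]1(C)CC`, C2-C6 forms and O3-C8 forms, giving `C=C[C:2]1=[N:5][O:3][CH2:8][C@:6]1(C)CC`, in which C6 is joined to C2 and the methylene C8 is joined to O3. In both products the ring has five atoms, namely C2, N5, O3 and the two alkene carbons, and the vinyl group stays on C2. In both, C6-C8 drops to a single bond and C2-N5 drops from a triple to a double bond. The two paths therefore differ in the placing of the methyl and ethyl groups in the ring and in nothing else that is drawn. At the transition state of either path the reacting atoms form a ring of five atoms.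

The forecaster reasoned that C2 should bond to the methylene C8 because C2 already carries the vinyl group. It reasoned that the small O3 would then reach C6. The forecaster argued that the alkyl groups on C6 would enlarge the coefficient of the highest occupied orbital on C8. It reasoned that the low-lying empty orbital of the dipole would be largest on C2, and that this would again pair C2 with C8. The forecaster expected that the path forming C2-C8 and O3-C6 would have the lower barrier. The forecaster thought that the second alkyl group at C6 would add to the bias against the alternative, and that the gap between the two barriers would be clear.

Unless something else is named, an energy here is an electronic energy at ωB97M-V/def2-TZVP on geometries from B3LYP-D3(BJ)/def2-SVP in the gas phase, and a barrier is counted from the separated molecules. On the order of the two barriers, the blind forecast that the substituted carbon at oxygen path would have the lower barrier holds: the barrier in electronic energy above the separated molecules at ωB97M-V/def2-TZVP//B3LYP-D3(BJ)/def2-SVP in the gas phase on the substituted carbon at oxygen path, 12.4 kcal/mol, is lower than that on the substituted carbon at carbon path, 18.5 kcal/mol. The blind forecast of 4.0 kcal/mol for the gap by which the substituted carbon at oxygen path would lie below the other, both barriers taken in electronic energy above the separated molecules at ωB97M-V/def2-TZVP//B3LYP-D3(BJ)/def2-SVP in the gas phase, came out 2.1 kcal/mol too small.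

The two saddle points can now be taken one at a time. By bond order is meant the Wiberg bond order in the IAO basis, at B3LYP-D3(BJ)/def2-SVP. Take the path that joins C2 to C8. C2-C8 has made 28% of its change in bond order at the transition state of the substituted carbon at oxygen path, and O3-C6 has made 19% of its change in bond order. Then comes the path that joins C2 to C6. C2-C6 has made 31% of its change in bond order at the transition state of the substituted carbon at carbon path, and O3-C8 has made 26% of its change in bond order.

Between the two paths, the substituted carbon at oxygen path is favoured over the substituted carbon at carbon path, of the paths computed. The barrier in electronic energy above the separated molecules at ωB97M-V/def2-TZVP//B3LYP-D3(BJ)/def2-SVP in the gas phase of the substituted carbon at oxygen path lies 6.1 kcal/mol below that of the substituted carbon at carbon path.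

What sets the two saddle points apart can be asked one question at a time. On their position along the path, the transition state is early in both paths. How far have the forming bonds come? The mean share of their change in bond order that the two forming bonds have made at the transition state of the substituted carbon at carbon path, 29%, is larger than that at the transition state of the substituted carbon at oxygen path, 23%. How evenly do the two bonds share the change? The synchronicity at the transition state of the substituted carbon at oxygen path, 0.80, is smaller than that at the transition state of the substituted carbon at carbon path, 0.91. And where do the two paths end? The reaction energy in electronic energy between the separate, relaxed molecules of the two sides at ωB97M-V/def2-TZVP//B3LYP-D3(BJ)/def2-SVP in the gas phase on the substituted carbon at carbon path, -47.4 kcal/mol, is higher than that on the substituted carbon at oxygen path, -53.5 kcal/mol. A last comparison takes the two barriers at the level that supplied the geometries, and there the barrier in electronic energy above the separated molecules at B3LYP-D3(BJ)/def2-SVP in the gas phase on the substituted carbon at oxygen path, 7.4 kcal/mol, is lower than that on the substituted carbon at carbon path, 13.5 kcal/mol.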